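How high is the barrier in this step, and what does its transition state look like?

Let us begin with what the forecaster could see: the structures, the bonds that change, the level and the medium. It could see no number from the calculation. Here is the reaction as drawn: `FC(F)(F)/C=C/[CH:1]=[CH:3]\[CH:7]=[CH:6]/[CH2:5]C(F)(F)F>>FC(F)(F)/C=C/[CH2:1]/[CH:3]=[CH:7]\[CH:6]=[CH:5]\C(F)(F)F`.

As drawn, from left to right, this step is a [1,5]-sigmatropic hydrogen shift.

Read the left side of the drawing with care. C5 is a saturated carbon that carries H5 and one trifluoromethyl group. From C5 the chain runs to C6, then to C7, C3 and C1. C6-C7 and C3-C1 are drawn as double bonds, and a further double bond beyond C1 leads to the second trifluoromethyl group. On the right side the former H5 sits on C1, which is now the saturated carbon. H5-C5 breaks and H5-C1 forms. C5-C6 rises to a double bond. C7-C3 rises to a double bond as well. C6-C7 drops to a single bond, and C3-C1 drops to a single bond.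

Now for the reasoning made from those drawings alone. The forecaster pictured H5 passing from C5 to C1 in a cyclic transition state. It reasoned that the reactant had three double bonds in conjugation, while the product would keep two in conjugation and one isolated. The forecaster argued that this loss of conjugation would make the step uphill. The forecaster concluded that the transition state would therefore be late, on the product side. It expected H5-C1 to be the shorter of the two bonds to H5 at that point. It reasoned that the trifluoromethyl group on C5 would disfavour the developing double bond at C5 and add to the late character. The forecaster thought that the lost conjugation and the entropy cost of the cyclic arrangement would both add to the barrier. The forecaster guessed one figure for the barrier and one for each of the two bonds to H5.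

Now the calculation. Barriers are counted from the reactant at its lowest located minimum; unless something else is named they are given in free energy (harmonic, 1 M), in the gas phase, at B3LYP-D3(BJ)/def2-TZVP//B3LYP-D3(BJ)/def2-SVP. For the step as a whole the calculation reports a reaction energy in free energy (harmonic, 1 M) between the separate, relaxed molecules of the two sides at B3LYP-D3(BJ)/def2-TZVP//B3LYP-D3(BJ)/def2-SVP in the gas phase that comes to 5.6 kcal/mol. Between the two ends stands a barrier in free energy (harmonic, 1 M) above the reactant at its lowest located minimum at B3LYP-D3(BJ)/def2-TZVP//B3LYP-D3(BJ)/def2-SVP in the gas phase that comes to 39.6 kcal/mol. The blind forecast of 37.5 kcal/mol for the barrier in free energy (harmonic, 1 M) above the reactant at its lowest located minimum at B3LYP-D3(BJ)/def2-TZVP//B3LYP-D3(BJ)/def2-SVP in the gas phase came out 2.1 kcal/mol too low.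

Next comes the geometry, beginning with the bond that breaks. The reactant has an H5-C5 distance of 1.10 Å at the reactant end of the path. The optimised saddle point has an H5-C5 distance of 1.43 Å at the transition state. The forecast of 1.50 Å for H5-C5 came out 0.07 Å too long, which counts as a hit.

The bond being made comes next, and the saddle point shows an H5-C1 distance of 1.45 Å. The forecast of 1.42 Å for H5-C1 came out 0.03 Å too short, which counts as a hit. The finished bond has an H5-C1 distance of 1.11 Å at the product end of the path.

Lengths give one view of the saddle point. By bond order is meant the Wiberg bond order in the IAO basis, by charge the IAO charge, at B3LYP-D3(BJ)/def2-SVP. In those terms the two bonds to H5 stand at an H5-C1 bond order of 0.43 at the transition state and an H5-C5 bond order of 0.45. The carbon chain between C5 and C1 takes part as well, and the pair at C6 shows a C5-C6 bond order of 1.39 and a C6-C7 bond order of 1.39. The pair at C3 shows a C7-C3 bond order of 1.53 and a C3-C1 bond order of 1.29.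

What motion carries the hydrogen across? The transition state has a single imaginary frequency of 1556i cm-1. H5-C1 makes up 49% of the stretching of the two forming and breaking bonds in the imaginary mode, and H5-C5 makes up 51% of the stretching of the two forming and breaking bonds in the imaginary mode. Along the path H5-C5 and H5-C1 change together, and the path has a single stage. The calculation assigns a synchronicity of 0.95 at the transition state.

That leaves the progress of the two bonds to H5. H5-C1 stands at 47% of its change in bond order at the transition state, and H5-C5 stands at 52% of its change in bond order. The two forming and breaking bonds have made 50% of their change in bond order on average. As for where the transition state stands on the path, the blind forecast that the transition state would be late does not hold: the transition state is central.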